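Which bonds have to be made and broken in `O=[C-:8]/[CH:2]=[CH:9]\[N+:1](=[CH2:3])[CH3:4]>>O=[C:8](/[CH:2]=[CH:9]\[N:1]=[CH2:3])[CH3:4]`?

The steps classed with this one are steps that start from one molecule, taken from a public data set and computed anew; they share one pattern of bonds with it: a carbon-carbon bond forms and a carbon-nitrogen bond breaks. Of a structure only the changing bonds, and which of them have an atom in common, decide on membership; 10 non-hydrogen atoms is the largest member's size.

C4-C8 has to form and C4-N1 has to break. C4, the carbon of a methyl group, is the atom that these two bonds share.

What does the reactant look like around these atoms? It is an open chain that runs from an oxygen on C8 through C2 and C9 to N1. C8 holds that oxygen by a double bond, carries the formal negative charge and bears no hydrogen. C2 and C9 each bear one hydrogen and are joined by a double bond, with C8 and N1 drawn cis across it.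

What stands at the other end of the chain? N1 carries the formal positive charge and has three carbon neighbours: C9, the methylene carbon C3, held by a double bond, and C4, which bears three hydrogens. C2 and C9 lie between the two charged atoms.

What is new in the product? The new bond is C4-C8, which makes C8 the carbonyl carbon of a ketone with the methyl group on it. N1 has become the neutral nitrogen of an imine, bearing C9 and C3.

Barriers from the minimum at the reactant end of the path, in electronic energy, in the gas phase, on geometries optimised at B3LYP-D3(BJ)/def2-SVP.

This step's barrier reads 37.3 kcal/mol at B3LYP/def2-SVP and 36.8 kcal/mol at B3LYP-D3(BJ)/def2-SVP, a move by -0.5 kcal/mol. Over 155 steps of the class, computed alike, that change has a median of +0.3 kcal/mol; its middle eight tenths run from -0.3 kcal/mol to +0.8 kcal/mol: this step lies under the lower end of that span. A small median move, +0.3 kcal/mol: the allowance is what to mind; what carries over to a next step computed alike is the barrier at B3LYP/def2-SVP plus the class's median, with an allowance of 0.6 kcal/mol, as an estimate of the barrier at B3LYP-D3(BJ)/def2-SVP: the sum lay that near in eight of ten or more of the steps counted. If nothing is added, this step's barrier at B3LYP/def2-SVP is 0.5 kcal/mol off the one at B3LYP-D3(BJ)/def2-SVP; adding the median gives 37.6 kcal/mol and leaves 0.8 kcal/mol: outside the allowance; here the barrier at B3LYP/def2-SVP taken as it is lies nearer than the sum. The 155 steps counted include this step.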